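Note to self: start from the groups as drawn. `Cl[C:1]([CH:5]=[C:10]=[O:2])=[O:4]` has a chlorine on C1, and C1 also carries O4 as a carbonyl oxygen. C5 joins C1 to C10, the central carbon of the ketene, and C10 carries O2. The partner `[CH:3]#[CH:7]` has one hydrogen on C3, one on C7, and no other group. Both sides in full: `Cl[C:1]([CH:5]=[C:10]=[O:2])=[O:4].[CH:3]#[CH:7]>>Cl[c:1]1[cH:5][c:10](=[O:2])[cH:7][cH:3][o:4]1`. Two bonds form, O4-C3 and C10-C7. C1-C5 gains double-bond character, while O4-C1 and C5-C10 each drop to a single bond and C3-C7 drops from a triple to a double bond. The product is a six-membered ring with one ring oxygen.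

As drawn, from left to right, this step is a [4+2] cycloaddition of an alpha-oxoketene with an alkyne to a 4H-pyran-4-one.

The forecaster reasoned that the ketene carbonyl and the chlorine on C1 would keep the four-atom unit electron-poor and very reactive. Acetylene should give little push, since it has no activating group. Bending both fragments was expected to cost appreciable energy. The forecaster concluded that the barrier would come from weighing that reactive unit against an inert alkyne. For the reaction energy, the forecaster reasoned that pi bonds would be traded for two new sigma bonds and a stabilised conjugated ring. Losing the cumulated carbon-oxygen unit should add to that gain.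

Unless something else is named, an energy here is an electronic energy at ωB97M-V/def2-TZVP on geometries from B3LYP-D3(BJ)/def2-SVP in the gas phase, and a barrier is counted from the separated molecules.

The calculation arrives at a barrier in electronic energy above the separated molecules at ωB97M-V/def2-TZVP//B3LYP-D3(BJ)/def2-SVP in the gas phase that comes to 24.2 kcal/mol. On the height of this climb, the blind forecast of 22.0 kcal/mol for the barrier in electronic energy above the separated molecules at ωB97M-V/def2-TZVP//B3LYP-D3(BJ)/def2-SVP in the gas phase lies 2.2 kcal/mol under the calculated value.

Now the other kinds of energy, in order. Zero-point energy comes in with a barrier in electronic energy with zero-point energy above the separated molecules at ωB97M-V/def2-TZVP//B3LYP-D3(BJ)/def2-SVP in the gas phase that comes to 25.4 kcal/mol. The enthalpy of activation is the difference in enthalpy between the saddle point and the separated molecules: electronic energy, zero-point energy, thermal energy of motion and the pressure-volume term. Next comes a barrier in enthalpy above the separated molecules at ωB97M-V/def2-TZVP//B3LYP-D3(BJ)/def2-SVP in the gas phase that comes to 24.5 kcal/mol. The free energy brings a barrier in free energy (harmonic, 1 atm) above the separated molecules at ωB97M-V/def2-TZVP//B3LYP-D3(BJ)/def2-SVP in the gas phase that comes to 35.3 kcal/mol. Another treatment of the low modes leaves a barrier in free energy (low modes after Grimme, 1 atm) above the separated molecules at ωB97M-V/def2-TZVP//B3LYP-D3(BJ)/def2-SVP in the gas phase that comes to 35.6 kcal/mol. The other standard state brings a barrier in free energy (harmonic, 1 M) above the separated molecules at ωB97M-V/def2-TZVP//B3LYP-D3(BJ)/def2-SVP in the gas phase that comes to 33.4 kcal/mol and a barrier in free energy (low modes after Grimme, 1 M) above the separated molecules at ωB97M-V/def2-TZVP//B3LYP-D3(BJ)/def2-SVP in the gas phase that comes to 33.7 kcal/mol.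

Then the same geometries at other levels: the barrier in electronic energy above the separated molecules in the gas phase, always with the saddle point and the minima on both sides as optimised at B3LYP-D3(BJ)/def2-SVP, comes to 16.7 kcal/mol at B3LYP-D3(BJ)/def2-SVP, 18.0 kcal/mol at B3LYP/6-31G(d), 13.9 kcal/mol at B3LYP-D3(BJ)/6-31G(d), 15.7 kcal/mol at PBE0-D3(BJ)/def2-SVP and 24.2 kcal/mol at ωB97M-V/def2-TZVP. Taken against the geometry's own level, going from B3LYP-D3(BJ)/def2-SVP to B3LYP/6-31G(d)//B3LYP-D3(BJ)/def2-SVP, in electronic energy in the gas phase, raises the barrier, counted from the separated molecules, by 1.3 kcal/mol. In the same comparison, going from B3LYP-D3(BJ)/def2-SVP to B3LYP-D3(BJ)/6-31G(d)//B3LYP-D3(BJ)/def2-SVP, in electronic energy in the gas phase, lowers the barrier, counted from the separated molecules, by 2.8 kcal/mol. Finally, going from B3LYP-D3(BJ)/def2-SVP to PBE0-D3(BJ)/def2-SVP//B3LYP-D3(BJ)/def2-SVP, in electronic energy in the gas phase, moves the barrier, counted from the separated molecules, by 1.0 kcal/mol, which counts as about the same.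

Now where the step leads. The path ends on a -45.0 kcal/mol reaction energy in electronic energy between the minima at the two ends of the path at ωB97M-V/def2-TZVP//B3LYP-D3(BJ)/def2-SVP in the gas phase. Its ends also carry a -48.8 kcal/mol reaction energy in electronic energy between the minima at the two ends of the path at B3LYP-D3(BJ)/def2-SVP in the gas phase. The step gives a -47.4 kcal/mol reaction energy in electronic energy between the separate, relaxed molecules of the two sides at ωB97M-V/def2-TZVP//B3LYP-D3(BJ)/def2-SVP in the gas phase. The blind forecast of -60.0 kcal/mol for the reaction energy in electronic energy between the separate, relaxed molecules of the two sides at ωB97M-V/def2-TZVP//B3LYP-D3(BJ)/def2-SVP in the gas phase lies 12.6 kcal/mol under the calculated value.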